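`N/[CH:3]=[O+:8]/[O-:5].N[CH:7]=O`

I start with the ring. At the saddle point the reacting atoms form a ring of five: C3, O8, O5, H7, C7. I check this against the structures. One molecule is `N/[CH:3]=[O+:8]/[O-:5]`, with a formal positive charge on O8 and a formal negative charge on O5. The other molecule is `N[CH:7]=O`, whose C7 carries H7. The product is `N[C:7](=O)[CH:3](N)[O:8][OH:5]`.

Now I go bond by bond. O5-H7 forms. C3-C7 forms. C7-H7 breaks. C3-O8 is drawn double in the reactant and drops to a single bond in the product. So the hydrogen passes from carbon to the terminal oxygen, and the two carbons join. Two molecules become one. That closes the bookkeeping.

Next question: how high is the saddle point? An energy needs a convention, and here barriers are counted from the separated molecules; unless something else is named they are given in electronic energy, in the gas phase, at B3LYP-D3(BJ)/def2-SVP. The geometries of the saddle point and of the minima on both sides come from that same level. For this step the calculation gives a barrier of 7.6 kcal/mol in electronic energy above the separated molecules at B3LYP-D3(BJ)/def2-SVP in the gas phase.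

What does the dispersion term contribute to this number? I keep the functional and the basis set and leave the term out. The calculation then gives a barrier of 11.9 kcal/mol in electronic energy above the separated molecules at B3LYP/def2-SVP//B3LYP-D3(BJ)/def2-SVP in the gas phase. Put as a shift, at B3LYP-D3(BJ)/def2-SVP, in electronic energy, the D3(BJ) dispersion term lowers the barrier, counted from the separated molecules, by 4.3 kcal/mol.

Now the other functional, with the other basis set. Which way does the barrier move, and by how much? As a single point the calculation gives a barrier of 13.7 kcal/mol in electronic energy above the separated molecules at M06-2X/def2-TZVP//B3LYP-D3(BJ)/def2-SVP in the gas phase. Against the geometry's own level, going from B3LYP-D3(BJ)/def2-SVP to M06-2X/def2-TZVP//B3LYP-D3(BJ)/def2-SVP, in electronic energy in the gas phase, raises the barrier, counted from the separated molecules, by 6.1 kcal/mol.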